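`FC(F)(F)[C:8]1=[C:3](c2ccc(Br)cc2)[C@H:1]2CC[C@@H:6]1[C:9]2=[O:4]`

The bonds to break are C1-C9 and C6-C9, and the bonds to make are the double bonds C1-C3 and C8-C6, in the reaction `FC(F)(F)[C:8]1=[C:3](c2ccc(Br)cc2)[C@H:1]2CC[C@@H:6]1[C:9]2=[O:4]>>[O+:4]#[C-:9].FC(F)(F)[C:8]1=[CH:6]CC[CH:1]=[C:3]1c1ccc(Br)cc1`. As drawn, from left to right, this step is a cheletropic loss of carbon monoxide from a cyclic ketone to a diene.

One molecule goes in and two come out. The ketone is a bridged bicycle. C1 and C6 are its two bridgehead carbons, and each carries one hydrogen. Three bridges link them: the carbonyl carbon C9 alone, a chain of two methylene groups, and the pair C3 and C8, joined by a double bond. C3 is bonded to C1, and C8 is bonded to C6. C3 also carries a para-bromophenyl group, and C8 carries a trifluoromethyl group, so this alkene has no hydrogen on it. Around the outside of the bicycle, C1, C3, C8, C6 and the two methylene carbons make a six-membered ring. C9 spans that ring from C1 to C6, which gives two five-membered rings as well. C9 bears O4 through a double bond and has no hydrogen.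

In this step, C1-C9 breaks and C6-C9 breaks, and C9 and O4 leave as carbon monoxide. C9-O4, a double bond in the ketone, is drawn as a triple bond in that small molecule, with a formal positive charge on O4 and a formal negative charge on C9. C3-C8 drops to a single bond, while C1-C3 and C8-C6 each rise to a double bond. The new molecule is a six-membered carbocycle with a diene in it: C1 and C6 are now alkene carbons, each bearing one hydrogen, and the single bond C3-C8 links the two double bonds.

In this class one molecule passes through the saddle point; level, geometries and harmonic frequencies: B3LYP-D3(BJ)/def2-SVP; an ideal gas, 298.15 K, 1 atm; barriers count from the reactant at its lowest located minimum. The Gibbs free energy of activation is the electronic barrier plus the changes in zero-point energy and thermal enthalpy, plus the entropy term, which is minus the temperature times the change in entropy. 35.4 kcal/mol in electronic energy, 32.0 kcal/mol in free energy: a correction of -3.4 kcal/mol. One molecule keeps its translation and nearly all its rotation: the entropy term alone comes to -1.3 kcal/mol. Four in five of 383 counted reactions of the class show a correction from -3.6 kcal/mol to -2.4 kcal/mol, median -3.0 kcal/mol; here it lies inside that range. What to try on a further reaction of the class: take off 3.0 kcal/mol, allow a margin of 0.6 kcal/mol; at least four cases in five stayed inside that. 35.4 kcal/mol less 3.0 kcal/mol leaves 32.4 kcal/mol; computed: 32.0 kcal/mol; the gap, 0.4 kcal/mol, lies inside the margin.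

How often such an estimate holds was counted on some computed cases of the class; for further cases it may hold less often.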